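The structures as drawn come first: `COC(=O)C[N+:2](=[CH2:3])[O-:9].CN(C)[C:5]#[N:7]>>COC(=O)C[N:2]1[CH2:3][N:7]=[C:5](N(C)C)[O:9]1`. On the left, N2 carries the formal positive charge and three groups: the methylene end C3 by a double bond, O9 with the formal negative charge, and a methylene linked to the ester group. In the partner, C5 bears the dimethylamino group and is triply bonded to N7. The step drawn here, read from left to right, is a 1,3-dipolar cycloaddition of a nitrone to a cyano group. Two bonds form, C3-N7 and O9-C5. C3-N2 drops to a single bond, and N7-C5, triple in the cyano group, stands double in the product. The product holds a five-membered ring of N2, C3, N7, C5 and O9, with the dimethylamino group still on C5 and the ester chain still on N2.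

How high is the saddle point between these two ends? What number does it carry in each kind of energy, and from which zero is that number counted? What follows is electronic energy at ωB97M-V/def2-TZVP on geometries from B3LYP-D3(BJ)/def2-SVP in the gas phase, with each barrier counted from the separated molecules, wherever nothing else is named. On this basis the saddle point stands at a 7.2 kcal/mol barrier at ωB97M-V/def2-TZVP//B3LYP-D3(BJ)/def2-SVP in the gas phase, in electronic energy, above the separated molecules. With zero-point energy included, the count comes to a 9.1 kcal/mol barrier at ωB97M-V/def2-TZVP//B3LYP-D3(BJ)/def2-SVP in the gas phase, in electronic energy with zero-point energy, above the separated molecules. The enthalpy count comes to an 8.3 kcal/mol barrier at ωB97M-V/def2-TZVP//B3LYP-D3(BJ)/def2-SVP in the gas phase, in enthalpy, above the separated molecules. The harmonic free energy brings a 22.7 kcal/mol barrier at ωB97M-V/def2-TZVP//B3LYP-D3(BJ)/def2-SVP in the gas phase, in free energy (harmonic, 1 atm), above the separated molecules. The treatment of low modes after Grimme gives each vibration an entropy between that of a harmonic oscillator and that of a free rotor, the closer to the rotor the softer the vibration, while zero-point energy and enthalpy stay harmonic. This treatment brings a 23.2 kcal/mol barrier at ωB97M-V/def2-TZVP//B3LYP-D3(BJ)/def2-SVP in the gas phase, in free energy (low modes after Grimme, 1 atm), above the separated molecules. The standard state is the next thing to vary. The harmonic treatment then carries a 20.8 kcal/mol barrier at ωB97M-V/def2-TZVP//B3LYP-D3(BJ)/def2-SVP in the gas phase, in free energy (harmonic, 1 M), above the separated molecules. Low modes after Grimme carry a 21.3 kcal/mol barrier at ωB97M-V/def2-TZVP//B3LYP-D3(BJ)/def2-SVP in the gas phase, in free energy (low modes after Grimme, 1 M), above the separated molecules.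

All of these counts start from the separated molecules. The two partners also form a complex, and that complex offers a second zero. From it the calculation places the saddle point at a 16.4 kcal/mol barrier at ωB97M-V/def2-TZVP//B3LYP-D3(BJ)/def2-SVP in the gas phase, in electronic energy, above the complex of the two partners. The free-energy count from the same zero stands at a 20.1 kcal/mol barrier at ωB97M-V/def2-TZVP//B3LYP-D3(BJ)/def2-SVP in the gas phase, in free energy (harmonic, 1 atm), above the complex of the two partners. Low modes after Grimme give a 19.0 kcal/mol barrier at ωB97M-V/def2-TZVP//B3LYP-D3(BJ)/def2-SVP in the gas phase, in free energy (low modes after Grimme, 1 atm), above the complex of the two partners. How far apart do the two zeros lie? Counted from the complex of the two partners the barrier in electronic energy at B3LYP-D3(BJ)/def2-SVP in the gas phase is 12.5 kcal/mol higher than counted from the separated molecules. The depth of the complex is no sharp number here: in a double-zeta basis close partners borrow each other's basis functions, and that lowers both the complex and the transition state by a few kcal/mol against the separated molecules.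

The remaining question is where the step leads. The step has a -32.6 kcal/mol reaction energy at ωB97M-V/def2-TZVP//B3LYP-D3(BJ)/def2-SVP in the gas phase, in electronic energy, between the minima at the two ends of the path. The geometry method gives a -28.9 kcal/mol reaction energy at B3LYP-D3(BJ)/def2-SVP in the gas phase, in electronic energy, between the minima at the two ends of the path.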